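Two partners take part in this step, and the groups on their reacting atoms can be read straight off the drawing: `CC(=O)Oc1cccc([C:5]#[N+:4][S-:9])c1.Cl[C:7]#[CH:2]>>CC(=O)Oc1cccc(-[c:5]2[n:4][s:9][cH:2][c:7]2Cl)c1`.

Which groups sit where? C5 carries the benzene ring, and that ring bears an acetoxy group at the position meta to C5. C5 is tied by a triple bond to N4, and N4 is tied to S9, with a formal plus charge on N4 and a formal minus charge on S9. In `[CH:2]#[C:7]Cl`, C7 carries the chlorine and C2 carries the hydrogen, and these two carbons share a triple bond.

Which atoms meet? The chain C5, N4, S9 has two ends, C5 and S9, and the alkyne offers two carbons, C7 and C2. Two pairings are open on the drawing. This step takes the one that joins C5 to C7 and S9 to C2.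

What does that make? Read round the new ring, the atoms run C5, N4, S9, C2, C7 and back to C5. The product `CC(=O)Oc1cccc(-c2nscc2Cl)c1` carries a five-membered ring with nitrogen and sulfur as neighbours, and as drawn it has no formal charges.

Where do the groups end up? The chlorine on C7 stands next to C5, the carbon that carries the benzene ring, and the hydrogen on C2 stands next to S9. The acetoxy group stays as drawn on both sides of the arrow. No atom leaves: every atom of the two partners is found in the product.

What does it cost to reach the saddle point of this step?

Each number in a solvent rests on single points at the gas-phase geometries, in electronic energy at B3LYP-D3(BJ)/def2-SVP, and is set against the gas phase; the barrier is counted from the complex of the two partners; up to 0.5 kcal/mol counts as about the same. In the calculation this step has a barrier of 16.4 kcal/mol in the gas phase.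

With the conductor-like model, acetonitrile raises the barrier by 0.4 kcal/mol; toluene raises it by 0.2 kcal/mol: both count as about the same as in the gas phase. With SMD, acetonitrile raises the barrier by 0.4 kcal/mol; toluene raises it by 0.5 kcal/mol: both count as about the same as in the gas phase. Which of the two continuum models is used, the conductor-like one or SMD, moves the barrier by no more than 0.5 kcal/mol for either solvent.

Charges are IAO charges. The labelled atoms are C5, N4 and S9 of the chain and C7 and C2 of the alkyne: C5-C7 and S9-C2 form, while C5-N4 and C7-C2, triple bonds as drawn in the reactants, become bonds of the ring. At the transition state the labelled atoms bear about as much charge, signs aside, as at the reactant end of the path. Take 100 steps computed alike whose labelled atoms bear about as much charge, signs aside, at the transition state: acetonitrile in the conductor-like model lowers the barrier in 46 of them, leaves it about the same in 36 and raises it in 18; this step is among the 36 with about the same barrier; in SMD acetonitrile leaves this step's barrier about the same.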